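`N#C[C:3]#[N+:2][O-:6].O=C1C=C(Br)C(=O)[CH:5]=[CH:8]1`

The bonds change in a ring of five atoms at the saddle point: C3, N2 and O6 of `N#C[C:3]#[N+:2][O-:6]`, and C5 and C8 of `O=C1C=C(Br)C(=O)[CH:5]=[CH:8]1`. C3 carries a cyano group, and O6 holds the formal negative charge beside the positive N2. C5 and C8 are the two hydrogen-bearing carbons of one ring double bond of the second molecule, on the side away from the bromine.

What must happen for `N#C[C:3]1=[N:2][O:6][C@H:8]2C(=O)C=C(Br)C(=O)[C@@H:5]12` to result? Two bonds form, C3-C5 and O6-C8. The C5-C8 bond drops to a single bond, and the triple bond drawn between C3 and N2 becomes a double bond. The new ring of the product shares C5 and C8 with the six-membered ring.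

How high is the barrier of this step, and how does the number depend on the level at which it is evaluated? One convention comes in front of any number: energies are given in electronic energy at B3LYP-D3(BJ)/def2-SVP in the gas phase, unless something else is named, and a barrier is counted from the separated molecules. All structures, the saddle point and the minima on both sides, were optimised at that level, and every other level is a single point on them.

At the geometry's own level, the calculation finds a barrier in electronic energy above the separated molecules at B3LYP-D3(BJ)/def2-SVP in the gas phase that comes to 9.5 kcal/mol. The product side lies at a reaction energy of -30.0 kcal/mol in electronic energy between the separate, relaxed molecules of the two sides at B3LYP-D3(BJ)/def2-SVP in the gas phase.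

What comes of the neighbouring level that shares the functional's name? The single points give a barrier in electronic energy above the separated molecules at B3LYP/6-31G(d)//B3LYP-D3(BJ)/def2-SVP in the gas phase that comes to 15.6 kcal/mol. As a shift, set against B3LYP-D3(BJ)/def2-SVP, B3LYP/6-31G(d)//B3LYP-D3(BJ)/def2-SVP raises the barrier, counted from the separated molecules, by 6.0 kcal/mol, both in electronic energy in the gas phase.

What does the triple-zeta basis give? The answer is a barrier in electronic energy above the separated molecules at B3LYP-D3(BJ)/def2-TZVP//B3LYP-D3(BJ)/def2-SVP in the gas phase that comes to 12.0 kcal/mol. Here set against B3LYP-D3(BJ)/def2-SVP, B3LYP-D3(BJ)/def2-TZVP//B3LYP-D3(BJ)/def2-SVP raises the barrier, counted from the separated molecules, by 2.4 kcal/mol, both in electronic energy in the gas phase.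

Next in line, on the geometry's own basis set, stands a barrier in electronic energy above the separated molecules at PBE0-D3(BJ)/def2-SVP//B3LYP-D3(BJ)/def2-SVP in the gas phase that comes to 9.5 kcal/mol. For this level, set against B3LYP-D3(BJ)/def2-SVP, PBE0-D3(BJ)/def2-SVP//B3LYP-D3(BJ)/def2-SVP moves the barrier, counted from the separated molecules, by 0.0 kcal/mol, which counts as about the same, both in electronic energy in the gas phase. Its energy of reaction appears as a reaction energy of -37.0 kcal/mol in electronic energy between the separate, relaxed molecules of the two sides at PBE0-D3(BJ)/def2-SVP//B3LYP-D3(BJ)/def2-SVP in the gas phase.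

One level remains, and it yields a barrier in electronic energy above the separated molecules at ωB97X-D/def2-TZVP//B3LYP-D3(BJ)/def2-SVP in the gas phase that comes to 15.8 kcal/mol. In this case, set against B3LYP-D3(BJ)/def2-SVP, ωB97X-D/def2-TZVP//B3LYP-D3(BJ)/def2-SVP raises the barrier, counted from the separated molecules, by 6.3 kcal/mol, both in electronic energy in the gas phase.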